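Two bonds have to be made in `C=CC[N+:5](=[CH2:2])[O-:8].Cl[C:9]#[CH:7]>>C=CC[N:5]1[CH2:2][C:9](Cl)=[CH:7][O:8]1`: C2-C9 and O8-C7. Every atom of both molecules stays in the product, and no connection between two atoms is lost.

As drawn, from left to right, this step is a 1,3-dipolar cycloaddition of a nitrone to an alkyne.

What does the nitrone bring? In `C=CC[N+:5](=[CH2:2])[O-:8]`, three atoms form the reacting unit: C2, N5 and O8. C2 is a methylene end, double-bonded to N5. N5 carries the formal positive charge and has an allyl group as its third substituent. O8 is singly bonded to N5, carries the formal negative charge and bears nothing else. The two ends of the unit are C2 and O8. The allyl group has a carbon-carbon double bond of its own, and no bond of that group changes.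

What does the alkyne bring? In `Cl[C:9]#[CH:7]`, two carbons are joined by the triple bond C9-C7. C9 bears the chlorine and C7 bears the hydrogen, so the two ends of the alkyne are distinct.

Which end binds which? As drawn, C2 binds C9, the carbon with the chlorine, and O8 binds C7, the carbon with the hydrogen.

What becomes of the bonds already present? C2-N5 drops to a single bond. C9-C7 drops to a double bond. N5-O8 is drawn as a single bond on both sides of the arrow, and N5 and O8 carry no formal charge in the product.

What is new in `C=CC[N:5]1[CH2:2][C:9](Cl)=[CH:7][O:8]1`? The two new bonds close a ring of five atoms: N5, C2, C9, C7 and O8, each bonded to the next and O8 to N5. Its one double bond lies between the carbon with the chlorine and the carbon with the hydrogen, and C2 now has single bonds only.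

Both barriers count from the separated molecules, at B3LYP-D3(BJ)/def2-SVP, with geometries and harmonic frequencies of that level, as ideal gases at 298.15 K and 1 atm each; in this class two molecules meet at the saddle point. Added here are the changes in zero-point energy and thermal enthalpy and the entropy term, which is minus the temperature times the change in entropy. The barrier goes from 7.7 kcal/mol in electronic energy to 19.5 kcal/mol in free energy: by +11.8 kcal/mol. By itself the entropy term is +11.4 kcal/mol: two molecules that moved freely are one unit at the saddle point, and that motion is now vibration. In the 201 reactions counted for this class the median correction is +13.1 kcal/mol, four in five from +12.0 kcal/mol to +14.2 kcal/mol; here it lies under that range. What to try on a further reaction of the class: add 13.1 kcal/mol, allow a margin of 1.1 kcal/mol; at least four cases in five stayed inside that. Here: 20.8 kcal/mol by the sum, 19.5 kcal/mol by the calculation: 1.3 kcal/mol apart, outside the margin.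

How often such an estimate holds was counted on some computed cases of the class; for further cases it may hold less often.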